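What could the forecaster see, and what could it not? It had the two structures, the bonds that change, the level and the medium, and it had no number from the calculation. The drawn structures settle which atoms must meet; they settle no distance and no energy.

The step drawn here, read from left to right, is a [2+2] cycloaddition of two ketenes to a 4-alkylidene beta-lactone (the diketene type). Partner A is `[O:2]=[C:5]=CF`, which bears O2 and C5, and partner B is `O=[C:7]=[CH:9]C(F)(F)F`, which bears C7 and C9. Partner A bears its fluorine on the carbon doubly bonded to C5, and partner B bears its trifluoromethyl group on C9. The product is drawn with a four-membered ring. The two new bonds are C9-C5 and C7-O2.

The forecaster reasoned that the central carbon of a ketene was the electrophilic site and the oxygen the nucleophilic one. It reasoned that C9 would reach for C5 to begin with, and that O2 would then swing toward C7 to close the ring. The forecaster expected C9-C5 to be largely made at the transition state and C7-O2 to be still long. The forecaster concluded that a transition state with one bond largely made and the other barely begun would be central. The forecaster reasoned that the trifluoromethyl group would drain nucleophilicity from C9, which would slow the carbon-carbon bond formation. It reasoned that the fluorine would leave C5 moderately electrophilic. The forecaster judged both partners electron-poor, so it expected the pairing to lack the push-pull complementarity that would lower the barrier. It therefore expected a barrier above that for unsubstituted ketenes.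

What has to be known to begin with is how close the atoms come at the saddle point. The optimised structure has C9-C5 measuring 1.65 Å at the transition state. The forecast of 1.95 Å for C9-C5 is 0.30 Å longer than the calculated value. And what of C7-O2? The same structure shows C7-O2 measuring 2.48 Å. The forecast of 2.30 Å for C7-O2 is 0.18 Å shorter than the calculated value. How long are these bonds once the ring is closed? The path ends with C9-C5 measuring 1.50 Å at the product end of the path and C7-O2 measuring 1.39 Å.

A length alone is an indirect measure, so how far has each bond come? Bond orders are Wiberg bond orders in the IAO basis, at B3LYP-D3(BJ)/def2-SVP. At the saddle point the calculation finds a C9-C5 bond order of 0.71 at the transition state and a C7-O2 bond order of 0.15. Inside the partners stand a C9-C7 bond order of 1.16 and a C5-O2 bond order of 1.47. C9-C5 stands at 72% of its change in bond order, and C7-O2 stands at 15% of its change in bond order. The two forming bonds have made 43% of their change in bond order on average. The blind forecast that the transition state would be central holds: the transition state is central.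

What does an energy mean from here on? Unless something else is named, an energy here is an electronic energy at ωB97M-V/def2-TZVP on geometries from B3LYP-D3(BJ)/def2-SVP in the gas phase, and a barrier is counted from the complex of the two partners. Which frontier pair stands nearer? The gap from the HOMO of partner A to the LUMO of partner B at B3LYP-D3(BJ)/def2-SVP, 4.6 eV, is smaller than the gap from the HOMO of partner B to the LUMO of partner A at B3LYP-D3(BJ)/def2-SVP, 5.4 eV. How much does the whole step release? The path closes with a reaction energy of -34.1 kcal/mol in electronic energy between the minima at the two ends of the path at ωB97M-V/def2-TZVP//B3LYP-D3(BJ)/def2-SVP in the gas phase. What do the partners pay to change shape, and what do they get back? The 26.1 kcal/mol of electronic energy to distort partner A, the 12.9 kcal/mol of electronic energy to distort partner B and the electronic interaction energy of -23.3 kcal/mol between them add up to the barrier of 15.7 kcal/mol in electronic energy above the separated molecules at B3LYP-D3(BJ)/def2-SVP in the gas phase. That leaves the height of the climb itself, where the calculation arrives at a 21.9 kcal/mol barrier in electronic energy above the complex of the two partners at ωB97M-V/def2-TZVP//B3LYP-D3(BJ)/def2-SVP in the gas phase. The blind forecast of 27.0 kcal/mol for the barrier in electronic energy above the complex of the two partners at ωB97M-V/def2-TZVP//B3LYP-D3(BJ)/def2-SVP in the gas phase lies 5.1 kcal/mol over the calculated value.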